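`CCC[C@H:8](C(C)C)[C:6](=O)[CH:1]=[N+:4]=[N-:7]`

Three adjacent carbons carry the change. The carbonyl carbon C6 stands between C8, a stereocentre that bears a propyl and an isopropyl group, and C1, the diazo carbon, which bears one hydrogen and the nitrogen N4; N7 is the terminal nitrogen of that diazo group. The step as drawn is `CCC[C@H:8](C(C)C)[C:6](=O)[CH:1]=[N+:4]=[N-:7]>>CCC[C@H:8](C(C)C)[CH:1]=[C:6]=O.[N:4]#[N:7]`. As drawn, from left to right, this step is a Wolff rearrangement. The left side holds one molecule, the diazoketone `CCC[C@@H:8]([C:6](=O)[CH:1]=[N+:4]=[N-:7])C(C)C`, in which N4 carries a formal positive charge and N7 a formal negative charge. The right side holds two neutral molecules, the ketene `CCC[C@@H:8]([CH:1]=[C:6]=O)C(C)C` and dinitrogen `[N:4]#[N:7]`. On the product side, C8-C1 is a new bond, and it ties C8, with its propyl and isopropyl groups, directly to the former diazo carbon. C8-C6 is gone. C1-N4 is gone as well, and N4 and N7 leave as a molecule of their own. C6-C1, drawn single in the diazoketone, rises to a double bond in the ketene, where C6 carries two double bonds, the second to the carbonyl oxygen. N4-N7, drawn double on the left, is triple on the right, and the formal charges of the diazo group are gone. A single level serves throughout, B3LYP-D3(BJ)/def2-SVP in the gas phase, for geometries and harmonic frequencies too; a reaction energy here is the product side's energy less the reactant side's, taken between the separate, relaxed molecules of the two sides; throughout this class one molecule becomes two. The electronic reaction energy of this step, -21.7 kcal/mol, becomes -24.9 kcal/mol with zero-point energy: the correction amounts to -3.2 kcal/mol. Zero-point energy is what vibrations hold even at absolute zero; two molecules made from one have fewer vibrations together than the one had. Over all 8,144 computed steps in which one molecule becomes two, whatever their class, none larger than 24 non-hydrogen atoms, -3.8 kcal/mol is the median correction, and from -5.0 kcal/mol to -2.4 kcal/mol lie four in five; where no class is known, take 3.8 kcal/mol off the electronic reaction energy and keep a margin of 1.4 kcal/mol. Set apart as this class, 110 counted steps show a median correction of -2.9 kcal/mol, with -3.0 kcal/mol to -2.7 kcal/mol for four in five; this step's own correction lies under that range. Knowing the class sharpens the estimate: take 2.9 kcal/mol off the electronic reaction energy of a further step to reach the one with zero-point energy, margin 0.2 kcal/mol (how far that range reaches from its median); the two margins come from how far the corrections scatter; the error of the level itself is in neither. Worked on this step, the rule by the count of molecules gives -25.5 kcal/mol; computed: -24.9 kcal/mol; 0.6 kcal/mol apart, inside the count's margin of 1.4 kcal/mol. With the class known, -21.7 kcal/mol less 2.9 kcal/mol comes to -24.6 kcal/mol, which leaves 0.3 kcal/mol to the computed -24.9 kcal/mol, outside the class's margin of 0.2 kcal/mol; here the class's rule comes nearer. B3LYP-D3(BJ)/def2-SVP puts this step's electronic reaction energy too high: on the same geometries ωB97M-V/def2-TZVP gives -34.5 kcal/mol.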